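A: Start with what the forecaster could see. It had the open chain `C[C:8](=[O:6])/[C:9](N)=[C:5](\C)N`, the ring `C[C:8]1=[C:9](N)[C@:5](C)(N)[O:6]1`, the list of changing bonds, the method and the medium. It had no energy, no distance and no bond order.

B: What do the drawings alone say?

A: O6 is the carbonyl oxygen on C8. C8 is joined to C9, and C9 is double-bonded to C5. C9 carries an amino group, and C5 carries an amino group and a methyl group. C5-O6 forms, so a ring of four atoms closes. C9-C5 drops to a single bond, C9-C8 rises to a double bond, and C8-O6 drops to a single bond.

B: How did the forecaster reach its barrier?

A: The forecaster reasoned that the amino group on C5 pushes electron density through C9 toward the carbonyl group. It expected that delocalisation to be given up as C5 turns into a saturated ring carbon. The forecaster judged that the closed ring should lie above the open chain in energy. The barrier would then have to exceed that energy difference by the cost of the twisting motion.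

B: And the place of the saddle point?

A: The forecaster argued that a closure costing energy should have a transition state looking like the ring. It therefore expected a late saddle point, with the new bond to oxygen expected to be already rather short.

B: Then the geometry. How close are the two ends?

A: The calculation gives a C5-O6 distance of 2.00 Å at the transition state, set against a C5-O6 distance of 1.51 Å at the product end of the path.

B: How much bond is that?

A: A convention is needed here: bond orders are Wiberg bond orders in the IAO basis and charges are IAO charges, at B3LYP-D3(BJ)/def2-SVP. The calculation gives a bond order of 0.39 for C5-O6 at the transition state, and C5-O6 has made 43% of its change in bond order. Around the ring it gives a bond order of 0.99 for C9-C5, a bond order of 1.54 for C9-C8 and a bond order of 1.27 for C8-O6. As for the course of events, along the path the bonds change in one stage.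

B: Do the charges at the two ends move?

A: For C5 the calculation gives a charge of 0.19 e on C5 at the reactant end of the path and a charge of 0.30 e on C5 at the transition state. For O6 it gives a charge of -0.48 e on O6 at the reactant end of the path and a charge of -0.54 e on O6 at the transition state.

B: Now the energies. Under which convention?

A: For the energies, what follows is electronic energy at M06-2X/def2-TZVP on geometries from B3LYP-D3(BJ)/def2-SVP in the gas phase wherever nothing else is named, with each barrier counted from the minimum at the reactant end of the path. The calculation gives a barrier of 39.5 kcal/mol in electronic energy above the minimum at the reactant end of the path at M06-2X/def2-TZVP//B3LYP-D3(BJ)/def2-SVP in the gas phase.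

B: And the ring against the chain?

A: There the calculation gives a reaction energy of 28.2 kcal/mol in electronic energy between the minima at the two ends of the path at M06-2X/def2-TZVP//B3LYP-D3(BJ)/def2-SVP in the gas phase.

B: Take the guesses one at a time. The distance?

A: On that item, the blind forecast of 2.00 Å for C5-O6 at the transition state came out exactly right, which counts as a hit.

B: The position along the path?

A: Here the blind forecast that the transition state would be late does not hold: the saddle point is central.

B: And the height?

A: On the energy, the blind forecast of 44.0 kcal/mol for the barrier in electronic energy above the minimum at the reactant end of the path at M06-2X/def2-TZVP//B3LYP-D3(BJ)/def2-SVP in the gas phase came out 4.5 kcal/mol too high.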